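Notes on this pair: `C/[CH:9]=[CH:4]/[CH2:8][O:7]/[CH:5]=[CH:3]/[N+](=O)[O-]>>C[C@H:9]([CH:4]=[CH2:8])[C@@H:3]([N+](=O)[O-])[CH:5]=[O:7]` and then `C/[CH:9]=[CH:4]/[CH2:8][O:7]/[CH:5]=[CH:3]/C1CC1>>C[C@H:9]([CH:4]=[CH2:8])[C@@H:3](C1CC1)[CH:5]=[O:7]`. Taken from left to right as drawn, the one reaction is a Claisen-type [3,3]-sigmatropic rearrangement of an allyl vinyl or allyl aryl ether, sulfide or amine and so is the other.

The nitro member and the cyclopropyl member share one labelled chain on the left-hand side: a methyl group on C9, C9 double-bonded to C4, C4 joined to C8, C8 to O7, O7 to C5, and C5 double-bonded to C3. Each left-hand side is an open-chain ether, with O7 between C8 and C5. Each right-hand side is an open-chain aldehyde: C5 and O7 form the aldehyde end, and C4 and C8 form a vinyl group on C9. The right-hand side has a new single bond, C3-C9, and O7-C8 is gone. C5-O7 rises to a double bond, and so does C8-C4. C3-C5 drops to a single bond, and so does C4-C9. The one changed group stands on C3: a nitro group, bonded through its nitrogen, in the nitro member, and a cyclopropyl ring, bonded through one ring carbon, in the cyclopropyl member. On both sides it sits directly on an atom whose bonds change: on the left, on the alkene carbon bonded to C5; on the right, on the carbon that joins C5 and C9.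

The structures of reactants and products were optimised once, at B3LYP-D3(BJ)/def2-SVP, and both levels use them; the four reaction energies are electronic energies, computed for the gas phase; lower means further towards the negative; at 1.0 kcal/mol or less apart, two reaction energies are too close to call; right-hand side less left-hand side, taken between the reactant and the product, each at its lowest located minimum: that is either member's reaction energy. The reaction energies at B3LYP/def2-SVP are -7.0 kcal/mol (the nitro member) and -10.0 kcal/mol (the cyclopropyl member); the difference comes to 3.0 kcal/mol, and the lower value belongs to the cyclopropyl member. At B3LYP-D3(BJ)/def2-SVP the nitro member shows a reaction energy of -9.9 kcal/mol, the cyclopropyl member one of -13.4 kcal/mol, so that the cyclopropyl member lies 3.5 kcal/mol lower. Subtracting the nitro member's reaction energy from the cyclopropyl member's gives the energy of a formal exchange: the cyclopropyl member's reaction forwards, the nitro member's backwards. From B3LYP/def2-SVP to B3LYP-D3(BJ)/def2-SVP, -2.9 kcal/mol is the shift of the nitro member's reaction energy and -3.4 kcal/mol that of the cyclopropyl member's; that takes the difference from -3.0 kcal/mol to -3.5 kcal/mol: a change of 0.5 kcal/mol. In this class, where 1,479 pairs of 1,517 reactions are counted, the median shift of a reaction energy is 1.5 kcal/mol in size, the median change of a difference 0.7 kcal/mol; eight in ten differences change by 1.5 kcal/mol or less; ranking is possible at B3LYP/def2-SVP for 1,088 pairs: at B3LYP-D3(BJ)/def2-SVP the ranking comes out the same in 931, opposite in 5, too close to call in 152; this pair is part of that count. For one more pair from the class, estimate the difference at B3LYP-D3(BJ)/def2-SVP by the one at B3LYP/def2-SVP; eight times out of ten the two lie within 1.5 kcal/mol; in 931 of the 1,088 ranked pairs the lower member stays the same; the 0.7 kcal/mol of a difference compares with 1.5 kcal/mol for a reaction energy on its own: at least double; what is measured is the change of level, not the error of either level. Held against that rule, this pair's difference changes by 0.5 kcal/mol, within the rule's 1.5 kcal/mol; at B3LYP/def2-SVP as at B3LYP-D3(BJ)/def2-SVP, the lower reaction energy belongs to the cyclopropyl member.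

How often such an estimate holds was counted on some computed cases of the class; for further cases it may hold less often.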